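Take the bonds that have to be made and broken in `CC(C)/[N:4]=[CH:5]/[N:7](C)[C:2](C)=O>>CC(C)[N:4]([C:2](C)=O)/[CH:5]=[N:7]/C`. The step drawn here, read from left to right, is a 1,3-shift of an acyl group between the two nitrogens of an amidine. C2-N4 is the bond to form, and C2-N7 is the bond to break.

What do you find at these atoms in the reactant? You have one open-chain molecule with no ring in it, and its backbone is the three atoms N4, C5 and N7. C5 is a carbon with one hydrogen on it, joined to N4 by a double bond and to N7 by a single bond. N4 has one substituent, an isopropyl group, attached through the central carbon of that group. N7 has three single bonds: one to C5, one to a methyl group and one to C2.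

And what is C2? It is the carbonyl carbon of an acetyl group, double-bonded to its oxygen and single-bonded to a methyl group. In the reactant, then, the acetyl group sits on N7, and N4 has no acyl group on it.

What happens to the backbone? N7-C5 rises to a double bond, and C5-N4 drops to a single bond.

Which parts stay as drawn? The hydrogen on C5, the isopropyl group, the methyl group on N7 and the carbon-oxygen double bond of the acetyl group are the same on both sides.

Now read the product, `C/[N:7]=[CH:5]/[N:4]([C:2](C)=O)C(C)C`, an isomer of the reactant. The new bonds in it are C2-N4 and the double bond between N7 and C5. N4 now bears the acetyl group, the isopropyl group and C5, and N7 bears C5 and its methyl group.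

Both barriers count from the reactant at its lowest located minimum, at B3LYP-D3(BJ)/def2-SVP, with geometries and harmonic frequencies of that level, as an ideal gas at 298.15 K and 1 atm; in this class one molecule passes through the saddle point. A Gibbs free energy of activation adds to the electronic barrier the changes in zero-point energy, thermal enthalpy and, times minus the temperature, entropy. The barrier goes from 40.9 kcal/mol in electronic energy to 39.4 kcal/mol in free energy: by -1.5 kcal/mol. In the 59 reactions counted for this class the median correction is -1.3 kcal/mol, four in five from -2.1 kcal/mol to -0.5 kcal/mol; here it lies inside that range. For a further reaction of the class: its electronic barrier less 1.3 kcal/mol, margin 0.8 kcal/mol: enough in at least four of five counted reactions. Here: 39.6 kcal/mol with the median correction, 39.4 kcal/mol by the calculation: 0.2 kcal/mol apart, inside the margin.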